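What could the forecaster see, and what was hidden? It saw the reactant `C[C@H]1N[C:9](=O)[C@H:5]1[CH3:3]`, the product `C[C@@H](N[CH:9]=O)[CH:5]=[CH2:3]` and the list of bonds that change. It saw no length, no bond order and no energy of the calculation.

What do the drawn structures say? The reactant is a four-membered ring that holds an amide group, with a methyl group on each of its two saturated ring carbons. C5 is the ring carbon next to the carbonyl carbon C9, and C3 is the methyl carbon on C5. In the step C9-H3 forms, C3-H3 breaks and C9-C5 breaks. In the product the ring is open, C9 carries the former H3 as a formyl group on nitrogen, and C5-C3 rises to a double bond. The reacting atoms H3, C3, C5 and C9 make a ring of four atoms at the saddle point.

How high did the forecaster think the barrier would be? The forecaster reasoned that a hydrogen bridging two carbons in so tight a ring would be bent at the hydrogen and poorly overlapped, and that this should be costly. It reasoned that opening the small ring should give some of the cost back. It thought that the new double bond would be helped by its neighbouring carbon, and that C9 should accept the hydrogen readily because it would keep its tie to nitrogen. The forecaster concluded that the barrier should stay high all the same.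

What did it expect of the geometry? The forecaster reasoned that the hydrogen would have much ground to cover, and that C9-C5 should be largely broken where the new bond to hydrogen was not yet well formed. The forecaster inferred a central transition state, with C3-H3 expected to be stretched and C9-C5 expected to be much elongated.

Whose numbers come next?

The data set of Grambow, Pattanaik and Green reports no path followed down from this saddle point; it checked that the motion of the imaginary mode fits the bonds that change. The saddle point and the energies at B97-D3/def2-mSVP are the set's: electronic energies with zero-point energy in the gas phase, each side as the set optimised it. Ours, at B3LYP-D3(BJ)/def2-SVP on the set's geometries, are the bond orders (Wiberg, IAO basis), the IAO charges and any energy named at that level.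

How long are the changing bonds? In the reactant the calculation gives C3-H3 at 1.10 Å in the reactant and C9-C5 at 1.56 Å. The saddle point shows C9-H3 at 1.39 Å and C3-H3 at 1.40 Å and C9-C5 at 2.09 Å at the transition state. On the two bonds to the hydrogen: C9-H3 at the transition state, 1.39 Å, and C3-H3, 1.40 Å, are about the same.

How far has each bond come? In bond order, C9-H3 stands at 49% of its change in bond order at the transition state, C3-H3 stands at 56% of its change in bond order, and C9-C5 stands at 57% of its change in bond order. On the two breaking bonds: at the transition state, C9-C5 and C3-H3 are about equally far along. The calculation also gives C5-C3 with a bond order of 1.25 at the transition state, and a synchronicity of 0.96 at the transition state. The motion at the saddle point has a single imaginary frequency of 1580i cm-1.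

Where does the charge sit? For C5 the calculation gives -0.15 e on C5 in the reactant and -0.31 e on C5 at the transition state. For H3 it gives 0.13 e on H3 in the reactant and 0.05 e on H3 at the transition state.

How high is the saddle point? The calculation gives an 87.5 kcal/mol barrier above the reactant. Between the two sides it gives a 7.4 kcal/mol reaction energy. For the back reaction it gives a reverse barrier above the product that comes to 80.1 kcal/mol.

What became of the forecast, item by item? On the breaking bond to hydrogen: the blind forecast of 1.45 Å for C3-H3 at the transition state was 0.05 Å too long, which counts as a hit. On the ring bond: the forecast of 2.10 Å for C9-C5 was 0.01 Å too long, which counts as a hit. On the position of the saddle point: the blind forecast that the transition state would be central holds: this is a central transition state. On the height: the blind forecast of 62.0 kcal/mol for the barrier was 25.5 kcal/mol too low.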